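The question asks which ring bonds change along the step `CC(=O)OC[c:3]1[n:4][n:6](C2CC2)[c:9](=O)[o:7]1>>CC(=O)OC[C:3]#[N+:4][N-:6]C1CC1.O=[C:9]=[O:7]`, in what order, and how high the barrier stands.

The reactant holds a five-membered ring. Its ring atoms run C3, N4, N6, C9 and O7, and O7 closes back onto C3. C3 carries the acetoxymethyl group, N6 carries the cyclopropyl group, and C9 carries the carbonyl oxygen outside the ring. C3-O7 and N6-C9 break, and C9 and O7 leave as carbon dioxide, in which C9-O7 rises to a double bond. In the drawn nitrile imine, C3 is triply bonded to N4, N4 has a positive formal charge and N6 a negative one. As drawn, from left to right, this step is a loss of carbon dioxide from a 1,3,4-oxadiazol-2(3H)-one to a nitrile imine.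

The forecaster reasoned that the barrier would reflect the cost of giving up a conjugated ring for a reactive nitrile imine. The forecaster thought that C3-O7 was the weaker and more easily stretched link. It reasoned that N6-C9 would resist longer because of partial double-bond character from the nitrogen lone pair. One would therefore expect C3-O7 to lengthen first and N6-C9 to follow as carbon dioxide departed, in a single stage with one transition state. The forecaster argued that this transition state would lie on the late side because much of the ring would have to be open before the fragments parted.

For the energies that come next, what follows is electronic energy at B3LYP-D3(BJ)/def2-SVP in the gas phase, with each barrier counted from the minimum at the reactant end of the path, wherever nothing else is named. For the bonds, by bond order is meant the Wiberg bond order in the IAO basis, by charge the IAO charge.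

The bonds to watch are C3-O7 and N6-C9. 2% into the stretch of the path in which the bonds change, the electronic energy at B3LYP-D3(BJ)/def2-SVP in the gas phase stands at 10.2 kcal/mol above the minimum at the reactant end of the path; C3-O7 is 1.47 Å long (bond order 0.98), N6-C9 is 1.39 Å long (1.09).

Where does the transition state lie? The transition state comes at 53% of the stretch of the path in which the bonds change. The calculation gives a barrier of 60.6 kcal/mol at ωB97M-V/def2-TZVP//B3LYP-D3(BJ)/def2-SVP in the gas phase, in electronic energy, above the minimum at the reactant end of the path. Beside it stands a barrier of 54.2 kcal/mol at B3LYP-D3(BJ)/def2-SVP in the gas phase, in electronic energy, above the minimum at the reactant end of the path. The blind forecast of 38.0 kcal/mol for the barrier in electronic energy above the minimum at the reactant end of the path at B3LYP-D3(BJ)/def2-SVP in the gas phase was 16.2 kcal/mol too low. As to its position, the blind forecast that the transition state would be late holds: at the transition state the two breaking bonds stand, on average, at 70% of their change in bond order; under 40% counts as early and over 60% as late, so it is late; the per cent of the stretch measures something else, the place on the way.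

Do C3-O7 and N6-C9 change together or one after the other? C3-O7 reaches half of its change at 29% of the stretch of the path in which the bonds change, and N6-C9 reaches half of its change at 50% of that stretch. C3-O7 is further along than N6-C9 at the transition state. Concerning the sequence, the blind forecast that C3-O7 would change before N6-C9 along the path holds: along the path C3-O7 changes before N6-C9. The forecast that the path would run in one stage holds: along the path the bonds change in one stage.

Now C3-O7 and N6-C9 once more. 76% into the stretch of the path in which the bonds change, the electronic energy at B3LYP-D3(BJ)/def2-SVP in the gas phase stands at 50.5 kcal/mol above the minimum at the reactant end of the path; C3-O7 is 2.69 Å long (bond order 0.03), N6-C9 is 1.99 Å long (0.28).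

The point at 76% of that stretch is not the path's end: its energy stands 14.8 kcal/mol above the minimum at the product end of the path. The step carries a reaction energy of 35.7 kcal/mol at B3LYP-D3(BJ)/def2-SVP in the gas phase, in electronic energy, between the minima at the two ends of the path.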